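`C[C:7](=O)[O:1]/[CH:8]=[C:9](/CC#N)[C:2](C)=[O:4]>>C[C:7](=O)[O:4]/[C:2](C)=[C:9](/CC#N)[CH:8]=[O:1]`

`C[C:7](=O)[O:1]/[CH:8]=[C:9](/[N+](=O)[O-])[C:2](C)=[O:4]>>C[C:7](=O)[O:4]/[C:2](C)=[C:9](/[N+](=O)[O-])[CH:8]=[O:1]`

The two reactions shown share their class: either one, taken from left to right as drawn, is a 1,5-shift of an acyl group between the two oxygens of an enol ester of a 1,3-dicarbonyl compound.

The single change between the two structures is the group on C9: a cyanomethyl group in the cyanomethyl member, a nitro group in the nitro member. On the left-hand side of each reaction stands an enol ester: O1 is bonded to the acetyl carbon C7 and to C8, C8 carries one hydrogen and a double bond to C9, and C9 is bonded to the ketone carbon C2, whose oxygen is O4. On the right-hand side stands the isomer in which O4 carries C7, C2 is double-bonded to C9, and C8 is the carbon of an aldehyde with O1 as its oxygen. In both members the right-hand side has the new bond O4-C7, and O1-C7 is lost. C2-C9 rises to a double bond and C8-O1 rises to a double bond; O4-C2 drops to a single bond and C9-C8 drops to a single bond. The changed group sits on C9 on both sides, on an atom whose bonds change, through its methylene carbon in the cyanomethyl member and through its nitrogen in the nitro member. On the left-hand side three bonds separate C9 from C7 by way of C8 and O1, on the right-hand side three by way of C2 and O4.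

The level B3LYP-D3(BJ)/def2-SVP and electronic energy are common to the four reaction energies; lower means more negative or less positive, and a lower member is named only where the two differ by more than 1.0 kcal/mol; in the solvent model no structure is relaxed again: reactants and products stand as optimised in the gas phase; one definition serves both members: right-hand side less left-hand side, taken between the reactant and the product, each at its lowest located minimum.

Taken in the gas phase, the reaction energy is 3.8 kcal/mol in the cyanomethyl member's case and 0.8 kcal/mol in the nitro member's; the two differ by 3.0 kcal/mol, with the nitro member the lower.

In a conductor-like polarizable continuum model of toluene the cyanomethyl member shows a reaction energy of 3.7 kcal/mol, the nitro member one of 1.6 kcal/mol, so that the nitro member lies 2.1 kcal/mol lower.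

On paper, the nitro member's reaction forwards and the cyanomethyl member's backwards add up to an exchange, whose energy is the nitro member's reaction energy less the cyanomethyl member's.

The step from the gas phase to the conductor-like model of toluene changes the reaction energy of the cyanomethyl member by -0.1 kcal/mol and that of the nitro member by +0.8 kcal/mol; the difference between the two changes by 0.9 kcal/mol, from -3.0 kcal/mol to -2.1 kcal/mol.

For 292 pairs from 222 reactions of the class, a pair's difference changes by a median of 0.2 kcal/mol, against 0.1 kcal/mol for a reaction energy alone, both as sizes; in eight pairs out of ten the change is 0.4 kcal/mol or less; of 76 pairs with a lower member in the gas phase, that member is still the lower in the conductor-like model of toluene in 63, the other one in none, and the call is too close in 13; this pair was itself counted.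

For one more pair from the class, the difference in the gas phase is kept as the estimate in the conductor-like model of toluene, with 0.4 kcal/mol either way covering eight cases out of ten; the lower member stays the lower in 63 of 76 pairs that can be ranked; single reaction energies are shifted no more than differences in this class: 0.1 kcal/mol against 0.2 kcal/mol in the median; what is measured is the change of medium, not the error of the continuum model.

The rule, applied to this pair, misses by 0.9 kcal/mol, outside the 0.4 kcal/mol allowed; in the gas phase as in the conductor-like model of toluene, the lower reaction energy belongs to the nitro member.

How often such an estimate holds was counted on some computed cases of the class; for further cases it may hold less often.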